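Here is the reaction as drawn, and I want your eye on the groups around the reacting atoms: `COC(=O)[C:2]1=[CH:4][C@@H:6]2[C@H](C(F)(F)F)C[C@H:5]1[O:7][C:8]2=O>>COC(=O)[C:2]1=[CH:5]C[C@@H](C(F)(F)F)[CH:6]=[CH:4]1.O=[C:8]=[O:7]`. What sits on those atoms? C2 carries the methyl ester group, attached through the ester's carbonyl carbon, and a double bond joins C2 to C4, a ring carbon with one hydrogen. C5 and C6 each carry one hydrogen. C5 is bonded to C2, to O7 and to a methylene group. C6 is bonded to C4, to C8 and to the ring carbon that bears the trifluoromethyl group, so that group stands one atom out from C6 and sits on no reacting atom itself. And C8? It is a carbonyl carbon, with a doubly bonded oxygen of its own and single bonds to O7 and C6.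

The step drawn here, read from left to right, is a retro-Diels-Alder loss of carbon dioxide from the bicyclic adduct of a 2-pyrone and an alkene.

What does the reactant look like as a whole? In `COC(=O)[C:2]1=[CH:4][C@H:6]2[C:8](=O)[O:7][C@@H:5]1C[C@H]2C(F)(F)F`, C5 and C6 are linked by three bridges: C2 and C4 with their double bond, the methylene carbon with the carbon bearing the trifluoromethyl group, and O7 with C8. Any two of these bridges, with C5 and C6, make a ring of six atoms.

What leaves? The bridge of O7 and C8, with the carbonyl oxygen on C8, goes off as `O=[C:8]=[O:7]`. Two bonds break, C6-C8 and C5-O7. C5 gives up its bond to oxygen and C6 its bond to carbon, and each keeps its hydrogen. O7-C8 rises to a double bond, which gives the departing molecule its second carbon-oxygen double bond.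

And what happens in the ring that stays? C6-C4 rises to a double bond, C2-C5 rises to a double bond, and C4-C2 drops to a single bond. The double bond of the reactant has moved out to both sides, and the six carbons of the ring come away as `COC(=O)[C:2]1=[CH:5]C[C@@H](C(F)(F)F)[CH:6]=[CH:4]1`. Where are the groups now? The methyl ester group is still on C2, which is now doubly bonded to C5. The methylene group stands next to C5, and the carbon bearing the trifluoromethyl group stands next to C6, which is now doubly bonded to C4.

A bond's progress is the share made of its change in Wiberg bond order from end to end of the path; the energies, electronic, in the gas phase, at B3LYP-D3(BJ)/def2-SVP, count from the minimum at the reactant end of the path. 31.1 kcal/mol up to the saddle point, -9.0 kcal/mol from end to end of the path. The saddle point has C6-C8 at 1.83 Å (bond order 0.55) and C5-O7 at 2.15 Å (bond order 0.28). On the mean the two breaking bonds have come 55% of their way at the saddle point; the 246 steps of its class computed alike show a median of 54%, eight of ten between 53% and 55%: this step lies at the upper edge of that span, within a point of its end. Of these steps the half with a reaction energy of -9.5 kcal/mol or under has its saddle points at a median of 54%, the other half at 54%: within a point of each other: in this class the two halves do not part; this step is of the less downhill half. Three classes computed alike, in the order of their median reaction energies, each with that median and with the median of how far the bonds have come at its saddle points: 35 steps of the kind a 1,3-dipolar cycloaddition of a nitrile ylide to an imine: -56.2 kcal/mol, 26%; this step's own class, 246 steps: -9.5 kcal/mol, 54%; 117 steps of the kind a four-centre beta-elimination of a 2-substituted ethylsilane: -7.2 kcal/mol, 54%. Over the steps of this step's class the bond in C6-C8's place is the further along at the saddle point in 0 of every 100, the one in C5-O7's place in 100; in 0 the two are level or no call can be made; in this step C5-O7 is the further along. Within one point of the median of this step's class: there lie eight of ten or more of its steps, and so much a next step of the class has to allow for.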